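In `c1ccc([CH:5]=[N+:6]=[N-:3])cc1.COC(=O)OC[C:9]#[CH:8]>>COC(=O)OC[C:9]1=[CH:8][N:3]=[N:6][C@H:5]1c1ccccc1`, a phenyl ring and one hydrogen sit on C5, the carbon end of the diazo group, with N6 next to it and N3 at the other end. On the alkyne, C8 carries only a hydrogen, while C9 carries a methylene group. That methylene is tied through an oxygen to a methyl carbonate, and no bond inside the carbonate changes between the two sides of the drawing. Two bonds form: C5-C9 and N3-C8. So the carbon with the phenyl ring joins the alkyne carbon with the methylene arm, and the end nitrogen joins the alkyne carbon with the hydrogen. C5-N6 drops to a single bond, and C9-C8 goes from a triple to a double bond. The step drawn here, read from left to right, is a 1,3-dipolar cycloaddition of a diazo compound to an alkyne.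

Anyone planning this reaction wants one number, the barrier, and that number belongs to a level. How high is it at the level that found the saddle point? How far does it shift when the same structures go to other levels? And what happens to the energy of the whole step?

The saddle point and the minima on both sides were optimised at B3LYP-D3(BJ)/def2-SVP, and at the saddle point the reacting atoms form a ring of five atoms. Every other level here is a single point on those same structures, with no atom moved. Unless the sentence names something else, read every energy as electronic energy at B3LYP-D3(BJ)/def2-SVP in the gas phase and every barrier as measured from the separated molecules.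

The level of the geometry carries a dispersion term, and a chemist reading the barrier wants to know what that one term is worth. At B3LYP-D3(BJ)/def2-SVP, in electronic energy, the D3(BJ) dispersion term lowers the barrier, counted from the separated molecules, by 11.5 kcal/mol. Then come three other levels, one after another, on the same saddle point. From B3LYP-D3(BJ)/def2-SVP to M06-2X/6-311+G(d,p)//B3LYP-D3(BJ)/def2-SVP the barrier, counted from the separated molecules, rises by 4.3 kcal/mol; both barriers are in electronic energy in the gas phase. Taking the next level, from B3LYP-D3(BJ)/def2-SVP to PBE0-D3(BJ)/def2-TZVP//B3LYP-D3(BJ)/def2-SVP the barrier, counted from the separated molecules, rises by 3.1 kcal/mol; both barriers are in electronic energy in the gas phase. Staying on the same saddle point, from B3LYP-D3(BJ)/def2-SVP to ωB97X-D/def2-SVP//B3LYP-D3(BJ)/def2-SVP the barrier, counted from the separated molecules, rises by 3.3 kcal/mol; both barriers are in electronic energy in the gas phase.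

Those are the shifts; what are the barriers themselves, in the same order? Written out, level after level on the same structures (the saddle point and the minima on both sides, from B3LYP-D3(BJ)/def2-SVP), the barrier in electronic energy above the separated molecules in the gas phase reads 9.7 kcal/mol at B3LYP-D3(BJ)/def2-SVP, 21.2 kcal/mol at B3LYP/def2-SVP, 14.0 kcal/mol at M06-2X/6-311+G(d,p), 12.8 kcal/mol at PBE0-D3(BJ)/def2-TZVP and 13.0 kcal/mol at ωB97X-D/def2-SVP.

The other end of the path is the product `COC(=O)OCC1=CN=N[C@H]1c1ccccc1`, and the same round of levels applies to it. For the step as a whole, the calculation has a -54.6 kcal/mol reaction energy in electronic energy between the separate, relaxed molecules of the two sides at B3LYP-D3(BJ)/def2-SVP in the gas phase. Beside it stands a -42.7 kcal/mol reaction energy in electronic energy between the separate, relaxed molecules of the two sides at B3LYP/def2-SVP//B3LYP-D3(BJ)/def2-SVP in the gas phase. Next comes a -54.5 kcal/mol reaction energy in electronic energy between the separate, relaxed molecules of the two sides at M06-2X/6-311+G(d,p)//B3LYP-D3(BJ)/def2-SVP in the gas phase. The round goes on with a -57.8 kcal/mol reaction energy in electronic energy between the separate, relaxed molecules of the two sides at PBE0-D3(BJ)/def2-TZVP//B3LYP-D3(BJ)/def2-SVP in the gas phase. It closes with a -60.9 kcal/mol reaction energy in electronic energy between the separate, relaxed molecules of the two sides at ωB97X-D/def2-SVP//B3LYP-D3(BJ)/def2-SVP in the gas phase.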